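How high is the barrier of this step: `CC#CCOc1ccc(S(=O)(=O)N2CCC[N@@+:1]([CH2:9][CH:7]=[CH2:3])([O-:8])C[C@@H]2C(=O)NO)cc1>>N(O)C(=O)[C@@H]1N(CCC[N:1](C1)[O:8][CH2:3][CH:7]=[CH2:9])S(c1ccc(cc1)OCC#CC)(=O)=O`?

Read left to right, the step is a [2,3]-sigmatropic shift of an N-allyl amine oxide.

I read the drawing atom by atom. On the left, N1 carries a formal plus charge and O8 a formal minus charge. N1 also holds the allyl group through C9, with C9 joined to C7 and C7 double-bonded to C3. On the right both formal charges are gone, O8 is bonded to C3, and the double bond lies between C7 and C9. So C3-O8 forms and C9-N1 breaks, C3-C7 turns into a single bond, and C7-C9 rises to a double bond. Nitrogen and oxygen stay bonded on both sides.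

The saturated ring in both structures is seven-membered and holds a second nitrogen, which carries an arylsulfonyl group. The ring carbon beside that second nitrogen carries a hydroxamic acid group. Neither group is bonded to a reacting atom. The drawing gives no number for the height, so the questions go to the saddle point. How long are the forming and breaking bonds there? How much bond order do they carry? What has become of the allyl chain?

For scale, the computation returns C9-N1 measuring 1.52 Å at the path's reactant end and C3-O8 at 1.43 Å in the path's last minimum. The saddle point shows C3-O8 measuring 1.96 Å and C9-N1 at 1.99 Å at the saddle.

In what comes next, GFN2-xTB yielded the Wiberg bond orders. For the two bonds between the allyl chain and the nitrogen and oxygen, the computed structure shows C3-O8 with a bond order of 0.42 at the transition state and C9-N1 with a bond order of 0.37. Within the allyl chain, it has C7-C9 with a bond order of 1.47 and C3-C7 with a bond order of 1.44.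

Now the energy, the number a chemist planning this step wants. As for energies, counting starts at the minimum at the start of the path, with gas-phase electronic energy, if nothing else is said. Energies and structures come from OrbMol v2, a neural network potential. The step faces a barrier that comes to 21.7 kcal/mol. And where does it finish? The computation shows a -11.5 kcal/mol reaction energy from the first minimum to the last. One starting conformer lies behind the barrier. The potential was built to copy ωB97M-V/def2-TZVPD. A correction fitted to DFT on like steps lowered the energy of the saddle point by three tenths of a kcal/mol.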